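Study notes on this one, for later. In `C[C:2]#[N+:7][N-:5]c1ccccc1` the methyl group sits on C2 and the phenyl ring on N5, with N7 between those two ends. N7 carries the formal positive charge and N5 the formal negative charge. In `c1csc([C:4]#[CH:6])c1` the thiophene ring sits on C4, and the other alkyne carbon, C6, carries a hydrogen.

The whole step as drawn: `C[C:2]#[N+:7][N-:5]c1ccccc1.c1csc([C:4]#[CH:6])c1>>C[c:2]1[n:7][n:5](-c2ccccc2)[cH:6][c:4]1-c1cccs1`. The step drawn here, read from left to right, is a 1,3-dipolar cycloaddition of a nitrile imine to an alkyne. Two bonds form, C2-C4 and N5-C6. So the methyl-bearing carbon meets the thiophene-bearing carbon, and the phenyl-bearing nitrogen meets the terminal carbon. Walking round the new ring: C2, N7, N5, C6, C4, back to C2. The product `Cc1nn(-c2ccccc2)cc1-c1cccs1` has one new five-membered ring, with the methyl, phenyl and thiophene groups all still on it.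

What would one guess from the drawing alone? The forecaster reasoned that a nitrile imine would be a reactive dipole. It reasoned that conjugation with the thiophene ring would help the alkyne in both orbital directions, and it expected that to ease the barrier. The forecaster reasoned that two pi bonds would give way to two sigma bonds. It expected the new aromatic ring to add further driving force.

That leaves two questions for the calculation: how high is the climb, and where does the step end up?

Now the energies. What follows is electronic energy at ωB97M-V/def2-TZVP on geometries from B3LYP-D3(BJ)/def2-SVP in the gas phase, with each barrier counted from the separated molecules, wherever nothing else is named. For the climb, the calculation gives a barrier of 6.7 kcal/mol in electronic energy above the separated molecules at ωB97M-V/def2-TZVP//B3LYP-D3(BJ)/def2-SVP in the gas phase. The blind forecast of 12.0 kcal/mol for the barrier in electronic energy above the separated molecules at ωB97M-V/def2-TZVP//B3LYP-D3(BJ)/def2-SVP in the gas phase lies 5.3 kcal/mol over the calculated value.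

Next question: what happens to that number when the structures stay fixed and the method alone changes? Side by side, with the saddle point and the minima on both sides kept as optimised at B3LYP-D3(BJ)/def2-SVP, the barrier in electronic energy above the separated molecules in the gas phase comes to 3.6 kcal/mol at B3LYP-D3(BJ)/def2-SVP, 6.1 kcal/mol at B3LYP-D3(BJ)/def2-TZVP, 6.6 kcal/mol at M06-2X/6-311+G(d,p), 9.1 kcal/mol at ωB97X-D/def2-TZVP and 6.7 kcal/mol at ωB97M-V/def2-TZVP. Now the same row as shifts, one at a time, each taken from the first entry. For the first comparison, set against B3LYP-D3(BJ)/def2-SVP, B3LYP-D3(BJ)/def2-TZVP//B3LYP-D3(BJ)/def2-SVP raises the barrier, counted from the separated molecules, by 2.5 kcal/mol; both barriers are in electronic energy in the gas phase. For the second, set against B3LYP-D3(BJ)/def2-SVP, M06-2X/6-311+G(d,p)//B3LYP-D3(BJ)/def2-SVP raises the barrier, counted from the separated molecules, by 3.0 kcal/mol; both barriers are in electronic energy in the gas phase. For the third, set against B3LYP-D3(BJ)/def2-SVP, ωB97X-D/def2-TZVP//B3LYP-D3(BJ)/def2-SVP raises the barrier, counted from the separated molecules, by 5.5 kcal/mol; both barriers are in electronic energy in the gas phase.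

Last question: where does the step lead? The path ends with a -97.0 kcal/mol reaction energy in electronic energy between the minima at the two ends of the path at B3LYP-D3(BJ)/def2-SVP in the gas phase. The same two minima also give a -101.4 kcal/mol reaction energy in electronic energy between the minima at the two ends of the path at ωB97M-V/def2-TZVP//B3LYP-D3(BJ)/def2-SVP in the gas phase. The separate molecules give a -109.3 kcal/mol reaction energy in electronic energy between the separate, relaxed molecules of the two sides at ωB97M-V/def2-TZVP//B3LYP-D3(BJ)/def2-SVP in the gas phase. The blind forecast of -72.0 kcal/mol for the reaction energy in electronic energy between the separate, relaxed molecules of the two sides at ωB97M-V/def2-TZVP//B3LYP-D3(BJ)/def2-SVP in the gas phase lies 37.3 kcal/mol over the calculated value.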